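Two bonds have to be made here, and you can read them off the drawing: `C[N:4]=[N+:2]=[N-:5].Clc1cccc(C[C:7]#[CH:8])c1>>C[n:4]1[n:2][n:5][cH:8][c:7]1Cc1cccc(Cl)c1`. N4-C7 forms, and N5-C8 forms. No bond on this drawing breaks outright; the atoms N4, N2, N5, C8 and C7 simply end up in one ring of five atoms. Look at what that ring carries. N4 bears the methyl group and C7 bears the methylene link to the chlorinated benzene ring, so the two substituents stand on neighbouring ring atoms, while C8 keeps its hydrogen.

As drawn, from left to right, this step is a 1,3-dipolar cycloaddition of an azide to an alkyne.

Now the question for today: how high is the barrier? And is that one number, or does it depend on what you choose to call energy? Before you can answer, you have to fix what is being counted. The level is ωB97M-V/def2-TZVP//B3LYP-D3(BJ)/def2-SVP in the gas phase, the energies are given in electronic energy and a barrier is counted from the separated molecules, unless something else is named. On that footing, this saddle point presents an 18.0 kcal/mol barrier in electronic energy above the separated molecules at ωB97M-V/def2-TZVP//B3LYP-D3(BJ)/def2-SVP in the gas phase.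

That is your starting point, so now bring in the other terms one at a time. What comes first? Zero-point energy is the vibrational energy that a molecule keeps even in its lowest vibrational state. Include it, and you read an 18.9 kcal/mol barrier in electronic energy with zero-point energy above the separated molecules at ωB97M-V/def2-TZVP//B3LYP-D3(BJ)/def2-SVP in the gas phase. Enthalpy is the next stop, and there you find an 18.4 kcal/mol barrier in enthalpy above the separated molecules at ωB97M-V/def2-TZVP//B3LYP-D3(BJ)/def2-SVP in the gas phase. Free energy brings you to a 31.5 kcal/mol barrier in free energy (harmonic, 1 atm) above the separated molecules at ωB97M-V/def2-TZVP//B3LYP-D3(BJ)/def2-SVP in the gas phase. Treat the low modes another way, and you arrive at a 32.2 kcal/mol barrier in free energy (low modes after Grimme, 1 atm) above the separated molecules at ωB97M-V/def2-TZVP//B3LYP-D3(BJ)/def2-SVP in the gas phase. Does the standard state count as well? Switch it, and the harmonic treatment gives a 29.6 kcal/mol barrier in free energy (harmonic, 1 M) above the separated molecules at ωB97M-V/def2-TZVP//B3LYP-D3(BJ)/def2-SVP in the gas phase. With the other treatment of the low modes, you land on a 30.3 kcal/mol barrier in free energy (low modes after Grimme, 1 M) above the separated molecules at ωB97M-V/def2-TZVP//B3LYP-D3(BJ)/def2-SVP in the gas phase.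

Next, hold the geometries still and swap only the level. What does each one say? On the geometries optimised at B3LYP-D3(BJ)/def2-SVP, the saddle point's and those of the minima on both sides, the barrier in electronic energy above the separated molecules in the gas phase comes to 11.9 kcal/mol at B3LYP-D3(BJ)/def2-SVP, 16.1 kcal/mol at B3LYP-D3(BJ)/def2-TZVP, 15.9 kcal/mol at M06-2X/6-31G(d), 15.3 kcal/mol at PBE0-D3(BJ)/def2-TZVP and 18.0 kcal/mol at ωB97M-V/def2-TZVP. Now take them one at a time, each against the level of the geometry itself. From B3LYP-D3(BJ)/def2-SVP to B3LYP-D3(BJ)/def2-TZVP//B3LYP-D3(BJ)/def2-SVP the barrier, counted from the separated molecules, rises by 4.2 kcal/mol; both barriers are in electronic energy in the gas phase. Then the second comparison: from B3LYP-D3(BJ)/def2-SVP to M06-2X/6-31G(d)//B3LYP-D3(BJ)/def2-SVP the barrier, counted from the separated molecules, rises by 4.0 kcal/mol; both barriers are in electronic energy in the gas phase. The third runs the same way: from B3LYP-D3(BJ)/def2-SVP to PBE0-D3(BJ)/def2-TZVP//B3LYP-D3(BJ)/def2-SVP the barrier, counted from the separated molecules, rises by 3.4 kcal/mol; both barriers are in electronic energy in the gas phase.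

What happens if you put a medium around the molecules? You have four continuum models to look at, two for each of two solvents. Start with the first solvent: going from the gas phase to a conductor-like polarizable continuum model of acetonitrile at B3LYP-D3(BJ)/def2-SVP, in electronic energy, raises the barrier, counted from the separated molecules, by 2.3 kcal/mol. With its other model, going from the gas phase to the SMD (solvation model based on density) continuum model of acetonitrile at B3LYP-D3(BJ)/def2-SVP, in electronic energy, raises the barrier, counted from the separated molecules, by 1.4 kcal/mol. Turn to the second solvent: going from the gas phase to a conductor-like polarizable continuum model of toluene at B3LYP-D3(BJ)/def2-SVP, in electronic energy, raises the barrier, counted from the separated molecules, by 1.4 kcal/mol. And with its other model, going from the gas phase to the SMD (solvation model based on density) continuum model of toluene at B3LYP-D3(BJ)/def2-SVP, in electronic energy, moves the barrier, counted from the separated molecules, by 0.3 kcal/mol: the two values count as about the same.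

Where does the step lead? The step has a -70.7 kcal/mol reaction energy in electronic energy between the minima at the two ends of the path at ωB97M-V/def2-TZVP//B3LYP-D3(BJ)/def2-SVP in the gas phase. The same path has a -69.3 kcal/mol reaction energy in electronic energy between the minima at the two ends of the path at B3LYP-D3(BJ)/def2-SVP in the gas phase.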